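Groups at the reacting atoms, read straight off the drawing of this step: `N#CC[N:7]=[N+:1]=[N-:2].N#CC[CH:4]=[CH2:9]>>N#CC[N:7]1[N:1]=[N:2][CH2:9][C@H:4]1CC#N`. The azide `N#CC[N:7]=[N+:1]=[N-:2]` carries a methylene on N7, and that methylene carries a cyano group. The alkene `[CH2:9]=[CH:4]CC#N` has the same arm on C4: a methylene, then a cyano group. C9 is a bare methylene end with two hydrogens and no substituent. N1 and N2 bear no group at all. Neither cyano group sits directly on a reacting atom; one methylene stands between each cyano group and the reacting atom it belongs to.

As drawn, from left to right, this step is a 1,3-dipolar cycloaddition of an azide to an alkene.

Now the bookkeeping, atom by atom. The azide chain runs N7, N1, N2, with a formal plus charge on N1 and a formal minus charge on N2. The alkene brings its two carbons, C4 and C9. Two bonds form: N7-C4 forms and N2-C9 forms, both in the same step, so each end of the nitrogen chain takes one carbon of the double bond. Note the orientation as drawn: N7, the nitrogen with the arm, pairs with C4, the carbon with the arm, while bare N2 pairs with bare C9. N7-N1 drops to a single bond. C4-C9 drops to a single bond. N1-N2 is drawn as a double bond on both sides of the arrow, so the drawing alone shows no change there.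

Nothing leaves: no bond is drawn as breaking, and every atom of both molecules turns up in the product `N#CC[C@@H:4]1[CH2:9][N:2]=[N:1][N:7]1CC#N`. The formal charges on N1 and N2 are gone from that drawing. The product is a five-membered ring of three nitrogens and two carbons, running N7, N1, N2, C9, C4 and back to N7. N7 keeps its arm, and C4, right beside it in the ring, keeps the other arm along with one hydrogen. C9 is now a ring methylene between N2 and C4. C4 is drawn with a defined configuration. Both cyano groups are drawn unchanged from start to end. At the saddle point, the reacting atoms form a ring of five atoms.

A bond's progress is the share made of its change in Wiberg bond order from end to end of the path; the energies, electronic, in the gas phase, at B3LYP-D3(BJ)/def2-SVP, count from the complex of the two partners. 18.1 kcal/mol up to the saddle point, -22.9 kcal/mol from end to end of the path. The saddle point has N7-C4 at 2.17 Å (bond order 0.32) and N2-C9 at 2.11 Å (bond order 0.38). 36%: so far, on the mean, the two forming bonds have come at the saddle point; over 434 steps of the class, computed alike, the median is 35%, and the middle eight tenths run from 26% to 39%: this step lies inside that span. These steps split at their median reaction energy, -21.0 kcal/mol: the more downhill half has its saddle points at a median of 34%, the other half at 37%: in this class the bonds have come less far at the saddle points of the more downhill steps; this step is of the more downhill half. Its class beside two others computed alike, in the order of their median reaction energies; each gives that median and the median of how far the bonds have come at the saddle points: 223 steps of the kind a 1,3-dipolar cycloaddition of a nitrone to an alkyne: -43.3 kcal/mol, 31%; this step's own class, 434 steps: -21.0 kcal/mol, 35%; 71 steps of the kind a 1,3-dipolar cycloaddition of nitrous oxide to an alkene: +0.9 kcal/mol, 42%. Within 9 points of the median of this step's class: there lie eight of ten or more of its steps, and so much a next step of the class has to allow for; less far the more downhill that next step is. At the more reliable ωB97M-V/def2-TZVP the median reaction energy for the 1,3-dipolar cycloaddition of nitrous oxide to an alkene would be about -5 kcal/mol in place of +0.9 kcal/mol, so over half of the steps counted for it are downhill, not uphill.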